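In the step `N1=[C:8]([CH3:9])[CH2:4]1.N#C[CH:3]=[O:6]>>N#C[CH:3]([OH:6])[CH2:4]N=[C:8]=[CH2:9]`, which bonds have to be made and broken, and where does its barrier stand among the steps of its class? This step is classed by the bonds that change in it: a carbon-carbon bond forms, a hydrogen-oxygen bond forms, a carbon-carbon bond breaks, a carbon-hydrogen bond breaks, a carbon-carbon single bond becomes a double bond and a carbon-oxygen double bond becomes a single bond; the other members are steps that start from two molecules, taken from a public data set and computed anew, that share this pattern. Of a structure only the changing bonds, and which of them have an atom in common, decide on membership; 10 non-hydrogen atoms is the largest member's size. The bonds to be made are C4-C3 and O6-H9, and the bonds to be broken are C4-C8 and C9-H9. One reactant, `[CH3:9][C:8]1=N[CH2:4]1`, is a three-membered ring of nitrogen, C8 and C4. Its nitrogen is double-bonded to C8 and single-bonded to C4, a ring methylene carbon with two hydrogens. Outside the ring, C8 bears the methyl carbon C9, and H9 is one of the three hydrogens on C9. The other reactant, `N#C[CH:3]=[O:6]`, has C3 at its centre: this carbon carries one hydrogen, a cyano group and a double bond to O6. H9 passes from C9 to O6, C9-C8 rises to a double bond and C3-O6 drops to a single bond. At the saddle point the reacting atoms C3, O6, H9, C9, C8 and C4 form a ring of six atoms. The product, `[CH2:9]=[C:8]=N[CH2:4][CH:3]([OH:6])C#N`, is an open chain: C3 now bears a hydroxyl group and C4 beside its cyano group and hydrogen, C4 links C3 to the nitrogen, and C8 carries double bonds to the nitrogen and to the terminal methylene carbon C9. The geometries come from B3LYP-D3(BJ)/def2-SVP; the barriers, electronic energies in the gas phase, count from the separated molecules. +0.9 kcal/mol: by so much this step's barrier moves from M06-2X/def2-TZVP, 43.7 kcal/mol, to ωB97M-V/def2-TZVP, 44.6 kcal/mol. Of its class 48 steps are computed alike: for them that move has a median of +1.4 kcal/mol, and eight of ten lie between +0.3 kcal/mol and +2.6 kcal/mol: this step lies inside that span. The barrier at ωB97M-V/def2-TZVP of a next step computed alike is estimated by its barrier at M06-2X/def2-TZVP with the class's median added, give or take 1.2 kcal/mol: it held in eight of ten or more of these steps. Taken as it is, this step's barrier at M06-2X/def2-TZVP misses the one at ωB97M-V/def2-TZVP by 0.9 kcal/mol; the class's median added gives a sum of 45.1 kcal/mol, 0.5 kcal/mol away: within the allowance. This step belongs to the 48 steps counted.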